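Let us begin with what is drawn on the board: `c1cc([C:4]#[CH:5])ccc1OCCCc1c[nH]cn1.[N:1](=[N+:8]=[N-:7])Cc1ccc(cc1)F>>[n:7]1[c:4]([cH:5][n:1](Cc2ccc(cc2)F)[n:8]1)-c1ccc(cc1)OCCCc1nc[nH]c1`. On the left stand the substrate and the fluorobenzyl azide. In the substrate a benzene ring carries the alkyne through C4, and C5 is the terminal carbon with its hydrogen. Para to the alkyne sits an oxygen, and a three-carbon chain joins that oxygen to an imidazole ring. In the azide a methylene joins the fluorophenyl ring to N1, N8 is the central nitrogen, and N7 is the terminal one. On the right, C5-N1 forms and C4-N7 forms, and N8 sits between N1 and N7 in the new ring.

This is a cycloaddition of an azide to a terminal alkyne that gives the 1,4-triazole.

The forecaster was shown the structures, the bonds that change, the method and what was asked, and no number. The forecaster reasoned that no metal would lower the barrier, so the cost should lie mainly in bending the linear azide and the linear alkyne. It thought azide bending would be the larger part and orbital interaction would repay it only partly. The forecaster expected almost no effect from the fluorine because a methylene stands between that atom and the azide. It judged the para-alkoxy aryl group on C4 to be a mild donor that should change the barrier only a little. The forecaster reasoned that the remote imidazole tail would help hold the two partners together. That binding should add to the barrier.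

Then the two new bonds. The forecaster reasoned that N1 would carry the largest frontier orbital coefficient and would meet the terminal carbon C5, so C5-N1 should be the shorter of the two. It reasoned that the aryl group on C4 could hold developing charge or spin through conjugation, so C4-N7 should be the longer bond.

Now we turn to the calculation. Both geometries and energies rest on OrbMol v2, which is a neural network potential. The potential approximates ωB97M-V/def2-TZVPD. Geometries and energies both carry a correction from a small network trained on similar steps at the potential's target DFT level. Numbers mean gas-phase electronic energy, measured from the two partners' complex.

How high is this step? The climb here is an activation barrier of 23.3 kcal/mol. The blind guess of 21.0 kcal/mol for the barrier turned out 2.3 kcal/mol too low. The product side gets its own entry on the board: an energy of reaction of -71.8 kcal/mol between the minima at either end. Only one starting conformer and arrangement of the partners was followed.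

Next we look inside the saddle point. GFN2-xTB provided charges and Wiberg bond orders. The alkyne and the azide chain appear there with a bond order of 2.54 for C5-C4 at the saddle point, a bond order of 1.47 for N1-N8 and a bond order of 2.08 for N8-N7.

Now the bonds that form, one at a time. At the transition state we read C5-N1 at 2.12 Å at the saddle point. The guess of 2.08 Å for C5-N1 turned out 0.04 Å too short. Beside that we write C5-N1 at 1.35 Å at the product end of the path, and then a bond order of 0.25 for C5-N1 in the transition state.

The partner bond gets the same treatment, with the product entry on the board at once: C4-N7 at 1.37 Å in the path's last minimum, and next to it a bond order of 0.24 for C4-N7 in the transition state. The saddle point itself has a C4-N7 distance of 2.20 Å at the transition state. The guess of 2.27 Å for C4-N7 ended up 0.07 Å too long.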